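Begin with what lay open to the forecaster: the drawn molecule, the list of changing bonds, and no number at all. The step as drawn is `C/[C:7](C/[C:5](N)=[CH:4]\N)=[CH:3]/[CH3:2]>>C[C:7]1([CH:3]=[CH2:2])C[C:5]1(N)[CH2:4]N`.

Read the left side atom by atom. C7 bears a methyl group, is joined to C5 through a methylene, and is double-bonded to C3. C3 is attached to C2, a methyl carbon that carries H2. C5 bears an amino group and is double-bonded to C4, which bears a second amino group. On the right, C5, C7 and the methylene form a three-membered ring, C3 and C2 make up a vinyl group on C7, and C4 carries the former H2. Three bonds must therefore be made or lost: C4-H2 forms, C5-C7 closes, and C2-H2 breaks. Meanwhile C2-C3 rises to a double bond, while C7-C3 and C5-C4 each drop to a single bond.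

From these structures one would expect the step to run uphill, since two carbon-carbon pi bonds would give way to one pi bond and a new ring bond. The forecaster reasoned that an uphill step should have a transition state resembling the product. The forecaster judged that both reacting halves of the molecule would be electron rich. It reasoned that no strong polarization would then ease the climb. The transition state was expected to be late, with C2-H2 stretched past its normal length and C5-C7 already short.

What has to be known before any height means anything? The yardstick does. Here energies are given in electronic energy at ωB97M-V/def2-TZVP//B3LYP-D3(BJ)/def2-SVP in the gas phase, unless something else is named, and a barrier is counted from the minimum at the reactant end of the path.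

How do the two ends of the path compare? The calculation places them apart by a reaction energy in electronic energy between the minima at the two ends of the path at ωB97M-V/def2-TZVP//B3LYP-D3(BJ)/def2-SVP in the gas phase that comes to 10.9 kcal/mol. And how high is the top of the path? The climb comes out as a barrier in electronic energy above the minimum at the reactant end of the path at ωB97M-V/def2-TZVP//B3LYP-D3(BJ)/def2-SVP in the gas phase that comes to 48.0 kcal/mol. The blind forecast of 45.0 kcal/mol for the barrier in electronic energy above the minimum at the reactant end of the path at ωB97M-V/def2-TZVP//B3LYP-D3(BJ)/def2-SVP in the gas phase was 3.0 kcal/mol too low.

An energy says nothing about the geometry, so the distances must be asked for one by one. Take the ring closure. The computed path sets C5-C7 measuring 1.54 Å at the product end of the path beside C5-C7 measuring 2.25 Å at the transition state. The forecast of 2.10 Å for C5-C7 was 0.15 Å too short, which counts as a hit.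

What about the hydrogen as it departs? The optimised structures give C2-H2 measuring 1.10 Å at the reactant end of the path and then C2-H2 measuring 1.54 Å at the transition state. The forecast of 1.40 Å for C2-H2 was 0.14 Å too short.

The receiving carbon still needs checking. Its contact with the hydrogen appears as C4-H2 measuring 1.30 Å, and then as C4-H2 measuring 1.10 Å at the product end of the path.

Distances alone leave open how far each bond has come, and a second measure has to be defined. Here by bond order is meant the Wiberg bond order in the IAO basis, by charge the IAO charge, at B3LYP-D3(BJ)/def2-SVP.

Do the charges on the two ring carbons shift along the way? C5 goes with 0.05 e on C5 at the reactant end of the path and then 0.14 e on C5 at the transition state. C7 goes with 0.01 e on C7 at the reactant end of the path and then -0.04 e on C7 at the transition state.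

Three bonds in the chain of six atoms are neither made nor lost, and they deserve a look as well. The calculation shows a bond order of 1.34 for C2-C3, a bond order of 1.55 for C7-C3 and a bond order of 1.25 for C5-C4.

Now the bonds that are made or lost. The decisive comparison is between the two new bonds: the bond order of C5-C7 at the transition state, 0.22, is smaller than that of C4-H2, 0.55. The departing hydrogen still keeps a bond order of 0.36 for C2-H2 at the transition state.

Is there any intermediate to look for along the way? The path has a single stage. How do the three bonds move relative to one another? Along the path C2-H2 and C4-H2 change together. For the ring bond, along the path C5-C7 lags behind C2-H2.

Finally, how far has each bond come in percentage terms? C5-C7 has made 24% of its change in bond order at the transition state. On the hydrogen's side, C4-H2 has made 58% of its change in bond order, and C2-H2 has made 62% of its change in bond order. Over all three, the three forming and breaking bonds have made 48% of their change in bond order on average. The blind forecast that the transition state would be late does not hold: this is a central transition state.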